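Let's begin with what you can read off the drawing: `[H]/N=[C:8](\C)[C@H:5](C)[CH2:4][NH2:6]>>C[CH:5]=[CH2:4].[H]/N=[C:8](\C)[NH2:6]`. The steps of one class all share one pattern of changing bonds between the same elements; in this step a carbon-nitrogen bond forms, a carbon-carbon bond breaks, a carbon-nitrogen bond breaks and a carbon-carbon single bond becomes a double bond; the members are steps that start from one molecule, taken from two public data sets and computed anew. Membership goes by the changing bonds and by which of them share an atom, not by what else the molecule bears; the largest member has 10 non-hydrogen atoms.

What sits at the reacting atoms? C8 is the carbon of an imine: it carries a doubly bonded nitrogen with one hydrogen on it and a methyl group, and its remaining neighbour is C5. C5 is a stereocentre, bearing one hydrogen and a methyl group and joined to both C8 and C4. C4 is a methylene carbon, and it holds N6, the nitrogen of a primary amino group at the end of the chain. Follow the chain from N6 and you pass C4 and C5 on the way to C8. Which bonds change? C5-C8 breaks, C4-N6 breaks, and the amino nitrogen ends up on C8, where the new bond C8-N6 forms. At the saddle point the four atoms C8, C5, C4 and N6 form a ring. What comes out? One molecule becomes two: propene, `[CH2:4]=[CH:5]C`, with C5-C4 as its new double bond, and the amidine `[H]/N=[C:8](\C)[NH2:6]`, whose C8 now bears two nitrogens.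

Electronic energies in the gas phase, barriers from the minimum at the reactant end of the path; both levels on geometries from B3LYP-D3(BJ)/def2-SVP. From B3LYP-D3(BJ)/def2-SVP to ωB97M-V/def2-TZVP this step's barrier goes from 68.1 kcal/mol to 73.1 kcal/mol: by +5.0 kcal/mol. In its class, 419 steps computed alike, the same change comes to +3.8 kcal/mol in the median and to between +0.7 kcal/mol and +7.7 kcal/mol in eight of ten: this step lies inside that span. A median move of +3.8 kcal/mol is less than the scatter around it: the allowance counts for more than the median; the barrier at ωB97M-V/def2-TZVP of a next step computed alike is estimated by its barrier at B3LYP-D3(BJ)/def2-SVP with the class's median added, give or take 3.9 kcal/mol: eight of ten or more of the counted steps lay inside. Taken as it is, this step's barrier at B3LYP-D3(BJ)/def2-SVP misses the one at ωB97M-V/def2-TZVP by 5.0 kcal/mol; adding the median gives 71.9 kcal/mol and leaves 1.2 kcal/mol: within the allowance. This step is one of the 419 steps counted.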